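`CC(C)O[C@H:5]1[CH2:11][C@@H:1]2[CH:4]=[CH:7][C@H:2]1[CH:8]=[CH:3]2>>CC(C)O[CH:5]=[CH2:11].[cH:1]1[cH:4][cH:7][cH:2][cH:8][cH:3]1`

`O=C(C(F)(F)F)[C@@H:5]1[CH2:11][C@@H:1]2[CH:4]=[CH:7][C@H:2]1[CH:8]=[CH:3]2>>O=C(C(F)(F)F)[CH:5]=[CH2:11].[cH:1]1[cH:4][cH:7][cH:2][cH:8][cH:3]1`

Read from left to right, both reactions drawn here are of one class: each is a retro-Diels-Alder loss of an alkene from a bicyclooctadiene to an arene.

Same in both: the skeleton and the bond changes. The isopropoxy member and the trifluoroacetyl member each start from a bicyclooctadiene with bridgeheads C1 and C2. Three two-carbon bridges join those bridgeheads: C4-C7 and C8-C3, each drawn as a double bond, and the saturated bridge C5-C11, where C11 is a methylene carbon bonded to C1 and C5 is bonded to C2. Two bonds break, C1-C11 and C2-C5, and none forms between atoms that were apart. C5-C11 rises to a double bond. The ring through C1, C4, C7, C2, C8 and C3 is already closed in the reactant and ends up as benzene.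

The one change is the group on C5. In the isopropoxy member, C5 carries the isopropoxy group through its oxygen. In the trifluoroacetyl member, C5 carries the trifluoroacetyl group through its carbonyl carbon, which also bears the trifluoromethyl group. So the group sits directly on a reacting atom: C5 is one end of the breaking C2-C5 bond and of the new double bond to C11.

Products: benzene from both, and the alkene made of C5 and C11. That alkene is an isopropyl vinyl ether for the isopropoxy member and a vinyl ketone with a trifluoromethyl group on its carbonyl for the trifluoroacetyl member.

The energies at both levels rest on the geometries optimised at B3LYP-D3(BJ)/def2-SVP; every barrier below is an electronic energy in the gas phase; the two barriers have one kind of zero: the reactant at its lowest located minimum; a gap is called only where it is larger than 1.0 kcal/mol.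

At B3LYP-D3(BJ)/def2-SVP the barrier is 27.2 kcal/mol for the isopropoxy member and 18.2 kcal/mol for the trifluoroacetyl member: the trifluoroacetyl member has the lower one, by 9.0 kcal/mol.

At ωB97M-V/def2-TZVP, the isopropoxy member has a barrier of 35.3 kcal/mol and the trifluoroacetyl member one of 26.8 kcal/mol; the gap is 8.5 kcal/mol, and the lower barrier is the trifluoroacetyl member's.

The change from B3LYP-D3(BJ)/def2-SVP to ωB97M-V/def2-TZVP moves the isopropoxy member's barrier by +8.1 kcal/mol and the trifluoroacetyl member's by +8.6 kcal/mol; the gap between the two, counted as the trifluoroacetyl member's barrier less the isopropoxy member's, changes from -9.0 kcal/mol to -8.5 kcal/mol, by 0.5 kcal/mol.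

With 86 pairs of 83 reactions of this class counted, barriers move by 6.7 kcal/mol in the median, gaps by 0.3 kcal/mol, each taken without its sign; in eight of ten pairs the gap moves by 0.9 kcal/mol at most; where the gap is called at B3LYP-D3(BJ)/def2-SVP, in 35 pairs, the order holds at ωB97M-V/def2-TZVP in 34, turns in none and is too close to call in 1; this pair is one of those counted.

When a further pair of the class is taken up, the gap at B3LYP-D3(BJ)/def2-SVP carries over to ωB97M-V/def2-TZVP as it is, within 0.9 kcal/mol in eight cases of ten; against a gap's 0.3 kcal/mol, a barrier's own median move is 6.7 kcal/mol: twice as much or more; none of these numbers says how accurate either level is.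

Here the gap moves by 0.5 kcal/mol and so lies within the 0.9 kcal/mol that eight of ten keep; the trifluoroacetyl member has the lower barrier at B3LYP-D3(BJ)/def2-SVP and at ωB97M-V/def2-TZVP alike: the order holds.

How often such an estimate holds was counted on some computed cases of the class; for further cases it may hold less often.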